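Trust the drawing only as far as it goes: `CC(C)(c1ccc(F)cc1)[C:6]#[CH:2].C[B:8](Cl)[Cl:3]>>CC(C)(c1ccc(F)cc1)/[C:6](=[CH:2]/[Cl:3])[B:8](C)Cl`. On the left, C6 is the inner carbon of the alkyne. It is bonded to a quaternary carbon that carries two methyl groups and a six-membered fluorophenyl ring, with the fluorine para to that link. C2 is the outer alkyne carbon and carries one hydrogen. B8 carries a methyl group and two chlorines, and Cl3 is one of those chlorines. On the right, B8 is bonded to C6, Cl3 is bonded to C2, and B8 still holds its methyl group and the other chlorine. The methyl groups and the ring on the quaternary carbon are drawn alike on both sides. Three bonds are at stake: C6-B8 forms, C2-Cl3 forms, B8-Cl3 breaks. Four labelled atoms carry these changes: C6, C2, B8 and Cl3. As drawn, from left to right, this step is a haloboration of an alkyne, boron and the halogen adding to one side over four centres.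

For energies and bond orders the drawing is silent, and the calculation has to speak. What follows is electronic energy at B3LYP-D3(BJ)/def2-SVP in the gas phase, with each barrier counted from the complex of the two partners, wherever nothing else is named. Throughout, the bond orders are of Wiberg's kind, in the IAO basis and the charges are IAO charges. How long are C6-B8, C2-Cl3 and B8-Cl3 at the first point worth checking? 2% into the stretch of the path in which the bonds change, the electronic energy at B3LYP-D3(BJ)/def2-SVP in the gas phase stands at 10.2 kcal/mol above the complex of the two partners; C6-B8 is 2.56 Å long (bond order 0.08), C2-Cl3 is 2.88 Å long (0.01), B8-Cl3 is 1.79 Å long (1.11).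

Where does the transition state lie? The transition state is reached at 41% of the stretch of the path in which the bonds change. And what do C6-B8, C2-Cl3 and B8-Cl3 look like at that place? 41% into the stretch of the path in which the bonds change, the electronic energy at B3LYP-D3(BJ)/def2-SVP in the gas phase stands at 23.4 kcal/mol above the complex of the two partners; C6-B8 is 1.74 Å long (bond order 0.60), C2-Cl3 is 2.45 Å long (0.23), B8-Cl3 is 1.97 Å long (0.78). The calculation puts the climb at a 23.4 kcal/mol barrier above the complex of the two partners, in electronic energy at B3LYP-D3(BJ)/def2-SVP in the gas phase. Beside it stands a 25.1 kcal/mol barrier above the complex of the two partners, in electronic energy at ωB97M-V/def2-TZVP//B3LYP-D3(BJ)/def2-SVP in the gas phase.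

A sceptic checks the bonds one by one. Is C6-B8 really further on than the other two at that place? C6-B8 is further along than C2-Cl3 at the transition state, and C6-B8 is further along than B8-Cl3 at the transition state. Early, central or late, then? At the transition state the three forming and breaking bonds stand, on average, at 40% of their change in bond order; under 40% counts as early and over 60% as late, so it is central; the per cent of the stretch measures something else, the place on the way.

Do the bonds change together, or one after the other? Along the path C2-Cl3 lags behind C6-B8, and along the path C2-Cl3 and B8-Cl3 change together. Where exactly does each bond pass the midpoint of its change? C6-B8 reaches half of its change at 34% of the stretch of the path in which the bonds change; C2-Cl3 reaches half of its change at 53% of that stretch; B8-Cl3 reaches half of its change at 54% of that stretch. The path has a single stage.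

One last check: at 41% of the stretch of the path in which the bonds change, the path is not yet at its end: the energy there lies 32.8 kcal/mol above the minimum at the product end of the path. The path carries a reaction energy of -9.4 kcal/mol between the minima at the two ends of the path, in electronic energy at B3LYP-D3(BJ)/def2-SVP in the gas phase.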